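The one bond to be made in `[CH:7](CN(C(c1cccnc1)=O)c1c(N)ccc([c:2]1)-n1cncc1)=[CH2:6]>>c1(cccnc1)C(=O)N1C[CH:7][CH2:6][c:2]2c(-n3cncc3)ccc(N)c12` is C6-C2, and no bond drawn in the reactant has to break outright. The double bond C6-C7 falls to a single bond, and C7 carries the unpaired electron in the product. The drawing shows a closure of a six-membered ring by an aryl radical at an allyl group. In the reactant, C2 is the ring carbon that bears the unpaired electron; one of its neighbours in the ring carries the imidazolyl group, the other the amide nitrogen. That nitrogen holds the allyl chain, whose terminal methylene is C6 and whose inner carbon is C7, and also an acyl group with a pyridine ring. The amino group stands on the ring carbon beside the one bearing the amide nitrogen. C2 and C6 belong to one molecule, so the new bond closes a ring. That ring holds C2, C6, C7, the other methylene carbon of the chain, the amide nitrogen and the ring carbon that bears it.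

How close are C6 and C2 in the transition state, and how long is C6-C7 there? The calculation places C6-C2 at 2.37 Å at the transition state, beside C6-C7 at 1.34 Å at the saddle point. The alkene of the reactant has a C6-C7 distance of 1.32 Å at the path's reactant end. The product has C6-C2 of length 1.51 Å at the end of the path and C6-C7 at 1.49 Å at the end of the path.

What does this geometry cost in energy? For the energies, gas-phase electronic energy is meant, counted from the reactant-side minimum. Behind both energies and geometries stands a neural network potential, OrbMol v2. How high is the climb to the transition state? The calculation returns a barrier of 2.8 kcal/mol. And how do the two minima stand to each other? For the whole step, the computed profile has a reaction energy of -41.4 kcal/mol between the path's two minima. The barrier is that of a single initial conformer. The potential approximates ωB97M-V in def2-TZVPD.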